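`CC(=O)[CH:4]=[N+:3]=[N-:8].CC(=O)N[C:7](C)=[CH2:2]`

The ring in which the bonds change at the transition state of this step holds five atoms, C4, N3, N8, C7 and C2, and they come from the two molecules of the reaction `CC(=O)[CH:4]=[N+:3]=[N-:8].CC(=O)N[C:7](C)=[CH2:2]>>CC(=O)N[C@:7]1(C)[N:8]=[N:3][C@H:4](C(C)=O)[CH2:2]1`. Three of these atoms belong to `CC(=O)[CH:4]=[N+:3]=[N-:8]`: C4 carries an acetyl group and a hydrogen and is drawn double-bonded to N3, N3 bears a formal positive charge, and the terminal atom N8 bears a formal negative charge. The other two belong to `[CH2:2]=[C:7](C)NC(C)=O`: C7 carries a methyl group and the acetylamino nitrogen, and it is drawn double-bonded to the methylene end C2. The product `CC(=O)N[C@@:7]1(C)[CH2:2][C@@H:4](C(C)=O)[N:3]=[N:8]1` shows how these ends are paired. C4-C2 forms between the diazo carbon and the methylene end, and N8-C7 forms between the terminal nitrogen and the carbon bearing the methyl group. C4-N3 drops to a single bond, and C2-C7 drops to a single bond as well. N3-N8 is drawn double on both sides of the arrow, and the two formal charges are gone from the drawn product. There C7 bears the methyl group, the acetylamino nitrogen, N8 and C2, while C4 bears the acetyl group, a hydrogen, N3 and C2; both are drawn as stereocentres. The two new bonds belong to the same step, and at its saddle point the calculation describes the carbonyl of the acetyl group on C4 as s-trans to the C4-N3 bond. How high does this step stand?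

Each number in a solvent rests on single points at the gas-phase geometries, in electronic energy at B3LYP-D3(BJ)/def2-SVP, and is set against the gas phase; the barrier is counted from the complex of the two partners; up to 0.5 kcal/mol counts as about the same. The calculation gives this step a barrier of 22.7 kcal/mol in the gas phase. In acetonitrile the conductor-like model raises the barrier by 0.9 kcal/mol and SMD raises it by 0.9 kcal/mol. C2 keeps its two hydrogens from the drawn reactant to the drawn product. In toluene the conductor-like model raises the barrier by 0.5 kcal/mol and SMD raises it by 0.6 kcal/mol: the first counts as about the same as in the gas phase. C4 keeps its hydrogen and its acetyl group through the same change. In the conductor-like model the barrier comes out about the same in acetonitrile and in toluene: 0.4 kcal/mol apart. By charge is meant the IAO charge. The labelled atoms are the diazo carbon C4, the two diazo nitrogens N3 and N8, the substituted alkene carbon C7 and the methylene carbon C2; at them C4-C2 forms, N8-C7 forms, C4-N3 drops to a single bond and C2-C7 drops to a single bond. At the transition state the labelled atoms bear 0.33 e less charge, signs aside, than at the reactant end of the path. Take 100 steps computed alike whose labelled atoms bear over 0.10 e less charge, signs aside, at the transition state: acetonitrile in the conductor-like model lowers the barrier in 31 of them, leaves it about the same in 36 and raises it in 33; this step is among the 33 with the higher barrier; in SMD acetonitrile raises this step's barrier.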